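Groups first, on the drawing: `CC(=O)OC[C@:9]12[CH:7]=[CH:5][C@H:1]([CH2:10][CH2:6]1)[C:4](C#N)=[C:11]2C#N>>CC(=O)OC[c:9]1[cH:7][cH:5][cH:1][c:4](C#N)[c:11]1C#N.[CH2:10]=[CH2:6]`. As drawn, from left to right, this step is a retro-Diels-Alder loss of an alkene from a bicyclooctadiene to an arene. On the left stands one molecule, the bicyclooctadiene, with C9 and C1 as its two bridgeheads and three bridges of two carbons each between them: C7 and C5, C11 and C4, C6 and C10. C9 carries an acetoxymethyl group, a methylene linked through oxygen to an acetyl group. C1 carries one hydrogen. Next to C9 stands C11, next to C1 stands C4; each of these two carries a cyano group, and they share a double bond. C7 and C5 each carry one hydrogen and share the other double bond. C6 and C10 are methylene carbons joined by a single bond. On the right stand two molecules. One is ethylene, made of C10 and C6. The other is a benzene ring of six atoms, C9, C7, C5, C1, C4 and C11, with the acetoxymethyl group on C9, cyano groups on C11 and C4, and hydrogens on C7, C5 and C1. Two bonds break: C9-C6 and C1-C10. No two atoms that stand apart on the left are bonded on the right. C10-C6 rises to a double bond. C9-C7, C9-C11, C5-C1 and C1-C4 gain double-bond character as ring bonds of the arene. C7-C5 and C4-C11, each a double bond on the left, end up as ring bonds of the arene. By reaction energy is meant the difference between the separate, relaxed molecules of the two sides; the energies are electronic, in the gas phase; only the level of the energy changes: the geometries are those of B3LYP-D3(BJ)/def2-SVP. The reaction energy of this step is 2.8 kcal/mol at M06-2X/def2-TZVP, 5.9 kcal/mol at ωB97M-V/def2-TZVP: a shift of +3.1 kcal/mol. For this class (149 counted steps), the same change of level shifts the reaction energy by +3.3 kcal/mol in the median, by +2.9 kcal/mol to +3.8 kcal/mol in eight of ten; this step, one of those counted, lies inside that span. With a further step of this class in hand, the reaction energy at ωB97M-V/def2-TZVP is estimated as the one at M06-2X/def2-TZVP plus 3.3 kcal/mol, allowing 0.5 kcal/mol (how far the span above reaches from its median); what the margin covers is the shift's spread among the counted steps, not the error of either level. On this step: 2.8 kcal/mol plus 3.3 kcal/mol gives 6.1 kcal/mol; at ωB97M-V/def2-TZVP the calculation gives 5.9 kcal/mol; the difference, 0.2 kcal/mol, is inside the margin.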